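What can you say about this barrier before anything is computed for this molecule? Start with the drawings, and then ask whether related reactions can lend you a number.

The reactant is `Cc1[nH]c(O)c(C)c1C`, with labels `C[c:2]1[c:8](C)[c:9](C)[nH][c:1]1O`. You see one ring of five atoms: a nitrogen that carries a hydrogen, and four carbons. C1 bears the hydroxyl group, while C2, C8 and C9 bear one methyl group apiece. C1 and C9 are the two carbons next to the nitrogen. The product is `C[C:2]1=[C:8](C)[C:9]2(C)N[C:1]12O`. What has happened? C1-C9 forms, across the ring. The nitrogen is joined to both of these carbons already, so the new bond closes a small ring of three atoms: C1, C9 and the nitrogen. The four carbons are now a ring of their own, and the product is bicyclic. In the product drawing the one double bond left lies between C2 and C8.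

To which set of reactions does this one belong, and over what is that set counted? The members of the class share this much: C1-C9 forms, and C1-C2 and C2-C8 and C9-C8 change their bond order, from one reactant molecule, in the RGD1 data set, computed anew at B3LYP-D3(BJ)/def2-SVP. Nothing else is shared by rule. The numbers of the class are counted over the 37 reactions of this class from the RGD1 data set that we have computed anew, each with a path of our own that joins its two ends.

Begin with geometry. How close do the two carbons stand at the saddle points of that set? The collected structures show a median C1-C9 length of 1.88 Å at the transition states of the class, and toward the long end of the spread a 90th-percentile C1-C9 length of 1.94 Å. What does that yield for our molecule? As for the distance, the class card's estimate of 1.88 Å for C1-C9 at the transition state, made without this reaction, came out 0.10 Å too short. The optimised saddle point of this reaction has C1-C9 measuring 1.98 Å at the transition state. Where along the path does it lie? By the calculation's own account, the transition state is early.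

Now you need energies, and a convention comes with them: the level is ωB97M-V/def2-TZVP//B3LYP-D3(BJ)/def2-SVP in the gas phase and the energies are given in electronic energy, unless something else is named; a barrier is counted from the minimum at the reactant end of the path. How high do these ring closures sit? The anchor is a median barrier of the class of 84.2 kcal/mol in electronic energy above the minimum at the reactant end of the path. The spread around it is marked at one end by a 10th-percentile barrier of the class of 80.1 kcal/mol. At the other end stands a 90th-percentile barrier of the class of 96.4 kcal/mol.

What does the card say for our pyrrole once it is set aside from the count? Here the class card's estimate of 83.5 kcal/mol for the barrier in electronic energy above the minimum at the reactant end of the path at ωB97M-V/def2-TZVP//B3LYP-D3(BJ)/def2-SVP in the gas phase, made without this reaction, came out 13.1 kcal/mol too low. How good is such an estimate across the set itself? The test by omission returns a mean absolute error of 6.6 kcal/mol for the card's own estimate of the barrier in electronic energy (the median of the other members), each member left out in turn. By the same test, for 16% of the members the left-out estimate lies within two kcal/mol of the calculated barrier.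

You now have the borrowed number with its record of reliability, and what remains is the case itself. How much energy separates the two ends of the path? For that the computation finds a reaction energy of 66.1 kcal/mol in electronic energy between the minima at the two ends of the path at ωB97M-V/def2-TZVP//B3LYP-D3(BJ)/def2-SVP in the gas phase. And the climb to the saddle point? This reaction's own path shows a barrier of 96.6 kcal/mol in electronic energy above the minimum at the reactant end of the path at ωB97M-V/def2-TZVP//B3LYP-D3(BJ)/def2-SVP in the gas phase.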